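Which bonds change when this bicycle loses its saturated two-carbon bridge, and how high is the barrier of the step?

Start with what sits at the reacting atoms in `N#Cc1cccc([C@@:10]23[CH:2]=[CH:3][C@@H:11]([CH:5]=[CH:1]2)[CH2:4][CH2:8]3)c1>>N#Cc1cccc(-[c:10]2[cH:2][cH:3][cH:11][cH:5][cH:1]2)c1.[CH2:4]=[CH2:8]`: C10 carries a phenyl ring with a cyano group meta to the link, and C11 carries one hydrogen. The step drawn here, read from left to right, is a retro-Diels-Alder loss of an alkene from a bicyclooctadiene to an arene.

Now take the reactant apart, bridge by bridge. It has two bridgeheads, C10 and C11, joined by three bridges of two carbons each. One bridge runs from C10 through C2 and C3 to C11, with a double bond between C2 and C3. A second runs from C10 through C1 and C5 to C11, with a double bond between C1 and C5. The third runs from C10 through C8 and C4 to C11; C8 and C4 are methylene carbons joined by a single bond, each bearing two hydrogens. The cyano-bearing phenyl ring stands outside the bicycle, and its bonds are the same on both sides of the arrow.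

Two bonds break: C10-C8 and C11-C4. These are the two single bonds that tie the saturated bridge to the bridgeheads. C4-C8 rises to a double bond, and that pair of carbons leaves as ethene, a molecule of its own. The six carbons C10, C2, C3, C11, C5 and C1 are now a new benzene ring, in which C10 bears the cyano-bearing phenyl ring and C11 bears its hydrogen.

On geometries from B3LYP-D3(BJ)/def2-SVP throughout: electronic energies in the gas phase, with barriers from the reactant at its lowest located minimum. Between B3LYP-D3(BJ)/def2-SVP and ωB97M-V/def2-TZVP this step's barrier moves by +7.4 kcal/mol: from 26.7 kcal/mol to 34.1 kcal/mol. In its class, 78 steps computed alike, the same change comes to +6.8 kcal/mol in the median and to between +6.0 kcal/mol and +8.0 kcal/mol in eight of ten: this step lies inside that span. In eight of ten or more of these steps the class's median, added to the barrier at B3LYP-D3(BJ)/def2-SVP, gave the barrier at ωB97M-V/def2-TZVP to within 1.2 kcal/mol: on a next step of the class computed alike allow for that much. For this step the sum is 33.5 kcal/mol and the barrier at ωB97M-V/def2-TZVP 34.1 kcal/mol: 0.6 kcal/mol apart, within the allowance.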